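`CC(C)/[CH:8]=[S+:6]/[O-:3].c1coc([C:2]#[CH:1])c1`

The ring in which the bonds change has five atoms: C8, S6 and O3 from one molecule, C1 and C2 from the other. One molecule is `CC(C)/[CH:8]=[S+:6]/[O-:3]`. Its C8 carries an isopropyl group and one hydrogen and is double-bonded to S6 as drawn. S6 carries O3, with a formal plus charge on the sulfur and a formal minus charge on the oxygen. The three atoms make a chain of carbon, sulfur and oxygen, with C8 and O3 at its two ends. The other molecule is `c1coc([C:2]#[CH:1])c1`, a furan ring with a triple bond on the carbon next to the ring oxygen. C1 is the outer end of the triple bond and carries a hydrogen. C2 is the inner end and carries the furan ring.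

Two bonds form in this step: C8-C2 joins the carbon end of the sulfur compound to the substituted alkyne carbon, and O3-C1 joins the oxygen to the alkyne carbon that bears the hydrogen. C8-S6 drops to a single bond. C2-C1, a triple bond in the alkyne, is a double bond in the product.

The product is `CC(C)[C@@H:8]1[S:6][O:3][CH:1]=[C:2]1c1ccco1`, a neutral ring that runs C8, S6, O3, C1, C2 and back to C8. The isopropyl group stays on C8, which is now a saturated ring carbon with one hydrogen, drawn as a stereocentre of defined configuration. The furan ring, unchanged as drawn, stays on C2. C1 keeps its hydrogen and is bonded to O3. S6 stands in the ring between C8 and O3 and carries no other group.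

For this reaction's class there is a card, counted over 49 reactions that we computed ourselves; as drawn, each is a 1,3-dipolar cycloaddition of a sulfine (a thiocarbonyl oxide) to an alkyne, and each has a path that joins its two ends; all of them are computed here along the path that bonds the substituted carbon of the alkyne to the carbon end of the dipole, and vary in the group trans to the oxygen on the thiocarbonyl S-oxide's hydrogen-bearing carbon and in the group on the triple bond. The level is ωB97M-V/def2-TZVP//B3LYP-D3(BJ)/def2-SVP in the gas phase, the energies are electronic, and a barrier counts from the separated molecules. On the card the middle eight tenths of the barriers run from 14.8 kcal/mol to 23.4 kcal/mol, around a median of 16.8 kcal/mol. How far such an estimate carries, the members show: left out in turn and given the median of the others, they are missed by 2.6 kcal/mol on the mean; for 53% of them the estimate lies within two kcal/mol. Made without this reaction, the estimate is 16.8 kcal/mol. Its calculated barrier is 21.6 kcal/mol. This barrier lies inside the span in which eight of ten of the card's barriers lie. The estimate is 4.8 kcal/mol too low; this miss is larger than the card's mean error, 2.6 kcal/mol. At the saddle point, C8-C2 measures 2.29 Å to 2.43 Å in eight of ten of the card's reactions, 2.35 Å by the card's estimate and 2.41 Å in the calculation; O3-C1 measures 1.92 Å to 2.09 Å in eight of ten of the card's reactions, 2.02 Å by the card's estimate and 1.98 Å in the calculation. The saddle point is early, judged by how far the bond changes have come.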